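What has to happen to the bonds in `CO[C:8]([CH:9]=[CH2:2])=[CH2:7].FC(F)(F)[CH:4]=[O:5]>>CO[C:8]1=[CH:9][CH2:2][C@H:4](C(F)(F)F)[O:5][CH2:7]1`, and how far does the barrier of this step move between two kinds of calculation?

Two new bonds have to be made, C2-C4 and C7-O5. Among the bonds already present, C2-C9 drops to a single bond, C8-C7 drops to a single bond, C4-O5 drops to a single bond, and C9-C8 rises to a double bond. The step drawn here, read from left to right, is a hetero-Diels-Alder reaction of a diene with a heterodienophile.

Take the diene `[CH2:2]=[CH:9][C:8](=[CH2:7])OC` along its chain of four carbons, C7, C8, C9 and C2. C7 is a methylene end, double-bonded to C8. C8 is joined by a single bond to C9, and C9 is double-bonded to C2, the other methylene end. C8 carries a methoxy group, which places the substituent on an inner carbon of the chain, while C9 carries one hydrogen. The heterodienophile `[O:5]=[CH:4]C(F)(F)F` is trifluoroacetaldehyde, and its reacting atoms are the two ends of the carbonyl group. The carbonyl carbon C4 bears one hydrogen and the trifluoromethyl group, and the carbonyl oxygen O5 bears nothing further. As drawn, the methylene end C2 meets the carbonyl carbon C4, and the methylene end C7 meets the carbonyl oxygen O5.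

The product `CO[C:8]1=[CH:9][CH2:2][C@H:4](C(F)(F)F)[O:5][CH2:7]1` has a ring of six atoms, five carbons and one oxygen, closed by the two new bonds. Its one double bond lies between C8 and C9, and C8 still bears the methoxy group. C7 now bears the ring oxygen, and C4 is a stereocentre carrying hydrogen, the trifluoromethyl group, O5 and C2.

Both barriers are electronic energies in the gas phase, counted from the separated molecules, on geometries from B3LYP-D3(BJ)/def2-SVP. 22.0 kcal/mol at B3LYP/def2-SVP, 15.5 kcal/mol at B3LYP-D3(BJ)/def2-SVP: this step's barrier moves by -6.5 kcal/mol between the two. The 638 steps of its class computed alike show -7.2 kcal/mol in the median for that change, eight of ten between -8.9 kcal/mol and -6.0 kcal/mol: this step lies inside that span. In eight of ten or more of these steps the class's median, added to the barrier at B3LYP/def2-SVP, gave the barrier at B3LYP-D3(BJ)/def2-SVP to within 1.7 kcal/mol: on a next step of the class computed alike allow for that much. Held against this step: the sum, 14.8 kcal/mol, lies 0.7 kcal/mol from the barrier at B3LYP-D3(BJ)/def2-SVP, 15.5 kcal/mol: inside the allowance.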